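`C/[N+:5]([O-:7])=[CH:6]/c1cccs1.COC(=O)OC[C:4]#[CH:1]`

Look for the bonds C6-C4 and O7-C1, the two you have to make, in this reaction: `C/[N+:5]([O-:7])=[CH:6]/c1cccs1.COC(=O)OC[C:4]#[CH:1]>>COC(=O)OC[C:4]1=[CH:1][O:7][N:5](C)[C@@H:6]1c1cccs1`. The step drawn here, read from left to right, is a 1,3-dipolar cycloaddition of a nitrone to an alkyne. What does each partner bring? The nitrone carries its three reacting atoms in a row: C6, N5 and O7. N5 bears the formal positive charge and a methyl group, O7 bears the formal negative charge, and C6 bears one hydrogen and a thiophene ring, joined through the carbon next to sulfur. The alkyne is terminal: C1 bears one hydrogen, and C4 bears a methylene group whose oxygen leads on to a methyl carbonate. Which end of the alkyne meets which end of the nitrone? The nitrone carbon C6 takes C4, the alkyne carbon with the substituent, and the oxygen O7 takes C1, the alkyne carbon with the hydrogen. And what has to give way? On the drawing, C6-N5 drops to a single bond, and the triple bond C4-C1 becomes a double bond. What you get is a five-membered ring of C1, C4, C6, N5 and O7, with both formal charges gone, and C6 is now a stereocentre, drawn with one fixed configuration.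

Electronic energies in the gas phase, barriers from the complex of the two partners; both levels on geometries from B3LYP-D3(BJ)/def2-SVP. -2.6 kcal/mol: by so much this step's barrier moves from B3LYP/def2-SVP, 22.8 kcal/mol, to B3LYP-D3(BJ)/def2-SVP, 20.2 kcal/mol. For that change the class's median is -1.9 kcal/mol over 55 steps computed alike; eight of ten lie between -3.0 kcal/mol and -0.6 kcal/mol; this step lies inside that span. Take the barrier at B3LYP/def2-SVP of a next step computed alike and add the median of its class; the barrier at B3LYP-D3(BJ)/def2-SVP should lie within 1.3 kcal/mol of that: the sum lay that near in eight of ten or more of the steps counted. The bare distance between this step's two barriers is 2.6 kcal/mol; the class's median added gives a sum of 20.9 kcal/mol, 0.7 kcal/mol away: within the allowance. This step is itself among the 55 steps counted.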